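At the reactant end of the path, before any bond has started to change, the discussion has only the structures to work with. The reaction as drawn is `C/[C:4](C1OCCO1)=[S+:6]\[O-:9].O=C[CH:2]=[CH2:8]>>C[C@@:4]1(C2OCCO2)[S:6][O:9][C@H:2](C=O)[CH2:8]1`. The step drawn here, read from left to right, is a 1,3-dipolar cycloaddition of a sulfine (a thiocarbonyl oxide) to an alkene.

In the sulfine, C4 carries a methyl group and a five-membered ring with two oxygen atoms, and it is double-bonded to S6. S6 bears a positive formal charge and O9 a negative one. In the alkene, C8 is a methylene end and C2 bears the formyl group. Two bonds form: C4-C8 and O9-C2. C4-S6 drops to a single bond, and C8-C2 drops to a single bond. S6 stays joined to O9 on both sides of the arrow. The product as drawn holds a five-membered ring of C4, S6, O9, C2 and C8, and the formal charges on S6 and O9 are gone. The methyl group and the ring with two oxygen atoms remain on C4, and the formyl group remains on C2.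

The drawing fixes which atoms end up joined. It is silent on the energy of the path and on the sequence of events, and those matters belong to the calculation. For the path itself, what follows is electronic energy at B3LYP-D3(BJ)/def2-SVP in the gas phase wherever nothing else is named, with each barrier counted from the complex of the two partners. The bond orders are of Wiberg's kind, in the IAO basis.

The atoms to look at are C4 and C8, then O9 and C2. 3% into the stretch of the path in which the bonds change, the electronic energy at B3LYP-D3(BJ)/def2-SVP in the gas phase stands at 11.6 kcal/mol above the complex of the two partners; C4-C8 is 2.61 Å long (bond order 0.07), O9-C2 is 2.73 Å long (0.04).

Where does the transition state lie? The transition state comes at 41% of the stretch of the path in which the bonds change, and judged by how far the bond changes have come, the transition state is early.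

How high is the barrier of this step? The climb comes out as a barrier in electronic energy above the complex of the two partners at B3LYP-D3(BJ)/def2-SVP in the gas phase that comes to 20.1 kcal/mol. Beside it stands a barrier in electronic energy above the complex of the two partners at ωB97M-V/def2-TZVP//B3LYP-D3(BJ)/def2-SVP in the gas phase that comes to 28.1 kcal/mol.

Which of the two new bonds has come further at the transition state? C4-C8 is further along than O9-C2 at the transition state.

And do the two new bonds change together or one after the other? Along the path O9-C2 lags behind C4-C8. Along the path the bonds change in one stage. C4-C8 reaches half of its change at 44% of the stretch of the path in which the bonds change, while O9-C2 reaches half of its change at 64% of that stretch.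

The bonds to look at here are C4-C8 and O9-C2. 99% into the stretch of the path in which the bonds change, the electronic energy at B3LYP-D3(BJ)/def2-SVP in the gas phase stands at 18.3 kcal/mol below the complex of the two partners; C4-C8 is 1.56 Å long (bond order 0.97), O9-C2 is 1.56 Å long (0.87). The point at 99% of that stretch is not the path's end: its energy stands 13.1 kcal/mol above the minimum at the product end of the path. The calculation gives a -31.4 kcal/mol reaction energy in electronic energy between the minima at the two ends of the path at B3LYP-D3(BJ)/def2-SVP in the gas phase. A basis as small as def2-SVP describes oxidised sulfur poorly. On the same geometries the more reliable ωB97M-V/def2-TZVP gives this step a reaction energy of -27.6 kcal/mol.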